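`CC[C:5]([CH:4]=[CH2:6])=[CH2:7].N#C[C:2]#[C:9]C#N`

The ring of six reacting atoms runs C6, C4, C5, C7, C9, C2, and it can be traced in `CC[C:5]([CH:4]=[CH2:6])=[CH2:7].N#C[C:2]#[C:9]C#N>>CC[C:5]1=[CH:4][CH2:6][C:2](C#N)=[C:9](C#N)[CH2:7]1`. The step drawn here, read from left to right, is a Diels-Alder reaction with an alkyne as the dienophile. C6 and C7 are the two methylene ends of the left-hand molecule, with the ethyl group on C5. C2 and C9 are the alkyne carbons, each bearing a cyano group. Two bonds form, C6-C2 and C7-C9. C4-C5 rises to a double bond. C6-C4 drops to a single bond, and C5-C7 drops to a single bond. C2-C9 is drawn triple on the left and double on the right.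

How high is the barrier of this step? Which kind of energy does a quoted value belong to, and from which starting point is it counted? A convention comes before any value: here the level is ωB97M-V/def2-TZVP//B3LYP-D3(BJ)/def2-SVP in the gas phase, energies are told in electronic energy and a barrier is measured from the separated molecules, save where something else is named. The saddle point carries a 14.3 kcal/mol barrier in electronic energy above the separated molecules at ωB97M-V/def2-TZVP//B3LYP-D3(BJ)/def2-SVP in the gas phase.

Bare electronic energy opens a sequence of kinds of energy. Next comes a 15.1 kcal/mol barrier in electronic energy with zero-point energy above the separated molecules at ωB97M-V/def2-TZVP//B3LYP-D3(BJ)/def2-SVP in the gas phase. With enthalpy, the saddle point stands at a 14.6 kcal/mol barrier in enthalpy above the separated molecules at ωB97M-V/def2-TZVP//B3LYP-D3(BJ)/def2-SVP in the gas phase. The free energy of activation is the difference in Gibbs free energy between the transition state and the starting state at a given temperature and standard state. The harmonic treatment gives a 25.6 kcal/mol barrier in free energy (harmonic, 1 atm) above the separated molecules at ωB97M-V/def2-TZVP//B3LYP-D3(BJ)/def2-SVP in the gas phase. With the low modes treated after Grimme, the calculation yields a 26.4 kcal/mol barrier in free energy (low modes after Grimme, 1 atm) above the separated molecules at ωB97M-V/def2-TZVP//B3LYP-D3(BJ)/def2-SVP in the gas phase. The change of standard state brings a 23.7 kcal/mol barrier in free energy (harmonic, 1 M) above the separated molecules at ωB97M-V/def2-TZVP//B3LYP-D3(BJ)/def2-SVP in the gas phase and a 24.6 kcal/mol barrier in free energy (low modes after Grimme, 1 M) above the separated molecules at ωB97M-V/def2-TZVP//B3LYP-D3(BJ)/def2-SVP in the gas phase.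

All of these values start from the separated molecules. The two partners also form a complex, and that minimum at the reactant end of the path is a second starting point. From it, the saddle point stands at a 16.4 kcal/mol barrier in electronic energy above the complex of the two partners at ωB97M-V/def2-TZVP//B3LYP-D3(BJ)/def2-SVP in the gas phase. Its companion on the same zero is a 19.8 kcal/mol barrier in free energy (harmonic, 1 M) above the complex of the two partners at ωB97M-V/def2-TZVP//B3LYP-D3(BJ)/def2-SVP in the gas phase.

How far apart do the two zeros lie? Counted from the complex of the two partners the barrier in electronic energy at B3LYP-D3(BJ)/def2-SVP in the gas phase is 3.3 kcal/mol higher than counted from the separated molecules. One caution: in a basis of this size each partner borrows the other's basis functions once the two are close, which lowers the complex and the transition state by a few kcal/mol against the separated molecules (basis-set superposition).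

The product drawn, `CCC1=CCC(C#N)=C(C#N)C1`, carries a six-membered ring. The step has a -70.2 kcal/mol reaction energy in electronic energy between the minima at the two ends of the path at ωB97M-V/def2-TZVP//B3LYP-D3(BJ)/def2-SVP in the gas phase. The same path shows a -65.2 kcal/mol reaction energy in electronic energy between the minima at the two ends of the path at B3LYP-D3(BJ)/def2-SVP in the gas phase.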